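In `C[SiH:8](C)[C@@H:2]1[CH:6]=[CH:7][CH:3]=[C:1]1CC#N` the dimethylsilyl group sits on C2, and a hydrogen sits on the same carbon. The ring has five carbons and two double bonds. C2 has two ring neighbours: C6 bears a hydrogen, and C1 bears the cyanomethyl group. C6 is doubly bonded to C7, C1 is doubly bonded to C3, and a single bond joins C7 to C3. The silyl group can leave C2 toward either neighbour, and this choice is the fork.

The first path is `C[SiH:8](C)[C@@H:2]1[CH:6]=[CH:7][CH:3]=[C:1]1CC#N>>C[SiH:8](C)[C@H:6]1[CH:2]=[C:1](CC#N)[CH:3]=[CH:7]1`. Here Si8-C6 forms and Si8-C2 breaks. C2-C1 and C7-C3 rise to double bonds, while C6-C7 and C3-C1 drop to single bonds. The result is `C[SiH](C)[C@@H]1C=CC(CC#N)=C1`, with the silyl group on a ring carbon that bears a hydrogen and the cyanomethyl group still on an alkene carbon.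

The second path is `C[SiH:8](C)[C@@H:2]1[CH:6]=[CH:7][CH:3]=[C:1]1CC#N>>C[SiH:8](C)[C@:1]1(CC#N)[CH:2]=[CH:6][CH:7]=[CH:3]1`. Here Si8-C1 forms and Si8-C2 breaks. C2-C6 and C3-C7 rise to double bonds, while C1-C3 and C7-C6 drop to single bonds. The result is `C[SiH:8](C)[C:1]1(CC#N)[CH:2]=[CH:6][CH:7]=[CH:3]1`, in which C1 carries the silyl group and the cyanomethyl group at once.

The forecaster pictured both transition states as the same kind of bridge, with silicon spread over C2 and the receiving carbon. The forecaster reasoned that the difference would come mainly from the substituent on the receiving carbon. Silicon moving toward C1 would come close to the cyanomethyl group, and a ring carbon holding both groups would be destabilized. The forecaster reasoned that the cyanomethyl group might make C1 a slightly better acceptor by induction, but that this help would be outweighed by the penalty of the quaternary center. The forecaster expected that path 1 would have the lower barrier.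

The level is ωB97M-V/def2-TZVP//B3LYP-D3(BJ)/def2-SVP in the gas phase and the energies are given in electronic energy, unless something else is named; a barrier is counted from the reactant at its lowest located minimum. The blind forecast that path 1 would have the lower barrier does not hold: the barrier in electronic energy above the reactant at its lowest located minimum at ωB97M-V/def2-TZVP//B3LYP-D3(BJ)/def2-SVP in the gas phase on path 1, 12.6 kcal/mol, and that on path 2, 13.1 kcal/mol, are about the same. The barrier in electronic energy above the reactant at its lowest located minimum at ωB97M-V/def2-TZVP//B3LYP-D3(BJ)/def2-SVP in the gas phase of path 2 and that of path 1 lie 0.5 kcal/mol apart, which counts as about the same. Path 1 and path 2 lie too close to name a winner.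

The next question is how far the bonds to silicon have changed at each saddle point. The charges are IAO charges and the bond orders are of Wiberg's kind, in the IAO basis, at B3LYP-D3(BJ)/def2-SVP. Si8-C6 stands at 45% of its change in bond order at the transition state of path 1, and at the transition state of path 1, Si8-C2 and Si8-C6 are about equally far along. Si8-C1 stands at 50% of its change in bond order at the transition state of path 2, and at the transition state of path 2, Si8-C2 and Si8-C1 are about equally far along. The transition state is central in both paths. The two paths are about the same in the share of its change in bond order that Si8-C2 has made, the charge on Si8 and the charge on C2, all at the transition state.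

The receiving carbons can be set side by side, with -0.23 e on C6 at the transition state of path 1 and -0.09 e on C1 at the transition state of path 2.

The two products are the next question, and the reaction energy in electronic energy between the separate, relaxed molecules of the two sides at ωB97M-V/def2-TZVP//B3LYP-D3(BJ)/def2-SVP in the gas phase on path 1, -0.4 kcal/mol, is lower than that on path 2, 2.4 kcal/mol. A second pair of barriers completes the comparison: the barrier in electronic energy above the reactant at its lowest located minimum at B3LYP-D3(BJ)/def2-SVP in the gas phase on path 1, 14.7 kcal/mol, and that on path 2, 15.0 kcal/mol, are about the same.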